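Take the structures as drawn: `COC(=O)[C:8]1=[C:5](C(F)F)[C@H:3]2O[C@@H:9]1[CH:6]=[CH:7]2>>COC(=O)[C:8]#[C:5]C(F)F.o1[cH:3][cH:7][cH:6][cH:9]1`. C8 carries the ester group and C5 the difluoromethyl group, and these two carbons are joined by the double bond C8-C5. Beside them stand C3 and C9, each bonded to the bridging oxygen and each bearing one hydrogen. C3 is also bonded to C5 and C7, C9 to C8 and C6, and C6 and C7 share the remaining carbon-carbon double bond. Six carbons make up a ring, and the oxygen spans it from C3 to C9. What has to change? C3-C5 breaks and C9-C8 breaks. On the right, C8 and C5 are joined by a triple bond and keep their groups, while the oxygen, C3, C7, C6 and C9 form a five-membered ring. The step drawn here, read from left to right, is a retro-Diels-Alder loss of an alkyne from a 7-oxanorbornadiene to a furan.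

A sceptic asks what the drawing leaves open. How high is the saddle point between the two ends? How far apart in energy do the ends lie? Does either answer depend on the level that is asked?

The geometries have to be known to begin with: the saddle point and the minima on both sides were optimised at B3LYP-D3(BJ)/def2-SVP, and each other level named here is a single point on those geometries. Unless the sentence names something else, read every energy as electronic energy at B3LYP-D3(BJ)/def2-SVP in the gas phase and every barrier as measured from the minimum at the reactant end of the path. For the barrier, the calculation brings a 35.5 kcal/mol barrier at B3LYP-D3(BJ)/def2-SVP in the gas phase, in electronic energy, above the minimum at the reactant end of the path. The step as a whole carries a 17.1 kcal/mol reaction energy at B3LYP-D3(BJ)/def2-SVP in the gas phase, in electronic energy, between the minima at the two ends of the path.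

Does that figure belong to this one level? Other levels have to be consulted. Begin with PBE0-D3(BJ)/def2-SVP, whose basis set carries the same name as that of the geometry's level. What barrier does it give? On those geometries it yields a 40.9 kcal/mol barrier at PBE0-D3(BJ)/def2-SVP//B3LYP-D3(BJ)/def2-SVP in the gas phase, in electronic energy, above the minimum at the reactant end of the path. For the step as a whole it has a 26.6 kcal/mol reaction energy at PBE0-D3(BJ)/def2-SVP//B3LYP-D3(BJ)/def2-SVP in the gas phase, in electronic energy, between the minima at the two ends of the path. What is the shift against the geometry's own level? Here, going from B3LYP-D3(BJ)/def2-SVP to PBE0-D3(BJ)/def2-SVP//B3LYP-D3(BJ)/def2-SVP, in electronic energy in the gas phase, raises the barrier, counted from the minimum at the reactant end of the path, by 5.4 kcal/mol.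

Now a different basis set as well, with M06-2X/6-31G(d). On the same geometries it brings a 40.2 kcal/mol barrier at M06-2X/6-31G(d)//B3LYP-D3(BJ)/def2-SVP in the gas phase, in electronic energy, above the minimum at the reactant end of the path. The two ends stand at a 20.9 kcal/mol reaction energy at M06-2X/6-31G(d)//B3LYP-D3(BJ)/def2-SVP in the gas phase, in electronic energy, between the minima at the two ends of the path. And the shift? For this pair of levels, going from B3LYP-D3(BJ)/def2-SVP to M06-2X/6-31G(d)//B3LYP-D3(BJ)/def2-SVP, in electronic energy in the gas phase, raises the barrier, counted from the minimum at the reactant end of the path, by 4.7 kcal/mol.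

One level remains, ωB97X-D/6-311+G(d,p), with the basis set whose name carries diffuse and polarisation marks. What does the saddle point come to there? The calculation arrives at a 41.9 kcal/mol barrier at ωB97X-D/6-311+G(d,p)//B3LYP-D3(BJ)/def2-SVP in the gas phase, in electronic energy, above the minimum at the reactant end of the path. The ends of the path stand at a 21.8 kcal/mol reaction energy at ωB97X-D/6-311+G(d,p)//B3LYP-D3(BJ)/def2-SVP in the gas phase, in electronic energy, between the minima at the two ends of the path. The last shift to be asked for is this one: going from B3LYP-D3(BJ)/def2-SVP to ωB97X-D/6-311+G(d,p)//B3LYP-D3(BJ)/def2-SVP, in electronic energy in the gas phase, raises the barrier, counted from the minimum at the reactant end of the path, by 6.4 kcal/mol.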